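`N#Cc1cccc([C@H:8]2[CH:7]=[CH:1][CH2:9]2)c1`

C8-C9 has to be broken and double bonds have to be made at C8-C7 and C1-C9, while C7-C1 gives up its double bond, in `N#Cc1cccc([C@H:8]2[CH:7]=[CH:1][CH2:9]2)c1>>N#Cc1cccc(/[CH:8]=[CH:7]\[CH:1]=[CH2:9])c1`. The step drawn here, read from left to right, is an electrocyclic ring opening of a cyclobutene. On the left stands a four-membered carbon ring joined to a benzene ring. The four-membered ring runs from C8 to C7, on to C1, on to C9 and back to C8, and its one double bond is C7-C1. C8 is the substituted ring carbon: it bears one hydrogen and the benzene ring, and it is drawn as a stereocentre with one fixed configuration. C7 and C1 each bear one hydrogen. C9 is a methylene carbon between C1 and C8. The benzene ring carries a cyano group meta to C8. Neither that group nor the benzene ring has a bond among those that change, and no hydrogen moves from one carbon to another. Reactant and product are isomers. In the drawn ring, C8-C9 is the single bond that shares no atom with C7-C1, and C8-C7 and C1-C9 are the two single bonds that link them. The product `[CH2:9]=[CH:1]/[CH:7]=[CH:8]\c1cccc(C#N)c1` is an open-chain diene with the four-membered ring gone. C8-C7 and C1-C9 are its new double bonds, and C7-C1 is the single bond between them. C8 is now an alkene carbon bearing the benzene ring and one hydrogen, and C9 is a methylene end. As drawn, the benzene ring and C1 stand cis across C8-C7. Geometries from B3LYP-D3(BJ)/def2-SVP; on them electronic energies in the gas phase, barriers from the reactant at its lowest located minimum. Between B3LYP-D3(BJ)/def2-SVP and B3LYP-D3(BJ)/def2-TZVP this step's barrier moves by -1.8 kcal/mol: from 35.3 kcal/mol to 33.5 kcal/mol. The class's own record, 208 steps computed alike: a median move of -2.1 kcal/mol, eight of ten from -2.4 kcal/mol to -1.6 kcal/mol: this step lies inside that span. In eight of ten or more of these steps the class's median, added to the barrier at B3LYP-D3(BJ)/def2-SVP, gave the barrier at B3LYP-D3(BJ)/def2-TZVP to within 0.5 kcal/mol: on a next step of the class computed alike allow for that much. Tried on this step: 33.2 kcal/mol expected, 33.5 kcal/mol found at B3LYP-D3(BJ)/def2-TZVP: off by 0.3 kcal/mol, inside the allowance.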